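In `COC(=O)C[N+:3](=[CH2:4])[O-:8].C1COC([C:9]#[N:2])O1>>COC(=O)C[N:3]1[CH2:4][N:2]=[C:9](C2OCCO2)[O:8]1`, two bonds have to be made, C4-N2 and O8-C9, and none of the drawn bonds has to be broken outright. C4-N3 drops to a single bond, and N2-C9, triple as drawn on the left, stands double on the right. On the left, N3 carries the formal positive charge and O8 the formal negative one; the product as drawn carries neither. C4 is a methylene end, C9 bears a ring of five atoms with two oxygens in it, and N3 bears the ester group through a methylene link. The new ring has five atoms: N3, C4, N2, C9 and O8. As drawn, from left to right, this step is a 1,3-dipolar cycloaddition of a nitrone to a cyano group.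

How high is the climb to the saddle point between these structures? Is there one number for it, or several, and on what does the choice among them hang? A convention comes first. Unless the sentence names something else, read every energy as electronic energy at ωB97M-V/def2-TZVP on geometries from B3LYP-D3(BJ)/def2-SVP in the gas phase and every barrier as measured from the separated molecules.

On that footing, the calculation finds a barrier of 7.7 kcal/mol at ωB97M-V/def2-TZVP//B3LYP-D3(BJ)/def2-SVP in the gas phase, in electronic energy, above the separated molecules. Next on the ladder of energies stands a barrier of 9.6 kcal/mol at ωB97M-V/def2-TZVP//B3LYP-D3(BJ)/def2-SVP in the gas phase, in electronic energy with zero-point energy, above the separated molecules. Thermal terms then bring a barrier of 8.8 kcal/mol at ωB97M-V/def2-TZVP//B3LYP-D3(BJ)/def2-SVP in the gas phase, in enthalpy, above the separated molecules.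

The free energy of activation is the difference in free energy between the saddle point and the starting state, at a stated temperature and standard state. For this saddle point it comes out as a barrier of 23.5 kcal/mol at ωB97M-V/def2-TZVP//B3LYP-D3(BJ)/def2-SVP in the gas phase, in free energy (harmonic, 1 atm), above the separated molecules. A different handling of the low modes yields a barrier of 24.0 kcal/mol at ωB97M-V/def2-TZVP//B3LYP-D3(BJ)/def2-SVP in the gas phase, in free energy (low modes after Grimme, 1 atm), above the separated molecules. The other standard state gives a barrier of 21.6 kcal/mol at ωB97M-V/def2-TZVP//B3LYP-D3(BJ)/def2-SVP in the gas phase, in free energy (harmonic, 1 M), above the separated molecules, and with the low modes handled the other way, a barrier of 22.1 kcal/mol at ωB97M-V/def2-TZVP//B3LYP-D3(BJ)/def2-SVP in the gas phase, in free energy (low modes after Grimme, 1 M), above the separated molecules.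

All of these count from the separated molecules. The minimum at the reactant end of the path is the complex of the two partners, and it offers a second starting point. From there the same saddle point stands at a barrier of 16.1 kcal/mol at ωB97M-V/def2-TZVP//B3LYP-D3(BJ)/def2-SVP in the gas phase, in electronic energy, above the complex of the two partners. The same count yields a barrier of 19.4 kcal/mol at ωB97M-V/def2-TZVP//B3LYP-D3(BJ)/def2-SVP in the gas phase, in free energy (harmonic, 1 atm), above the complex of the two partners, and with the other handling of the low modes, a barrier of 18.5 kcal/mol at ωB97M-V/def2-TZVP//B3LYP-D3(BJ)/def2-SVP in the gas phase, in free energy (low modes after Grimme, 1 atm), above the complex of the two partners.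

How far apart do the two zeros lie? Counted from the complex of the two partners the barrier in electronic energy at B3LYP-D3(BJ)/def2-SVP in the gas phase is 11.6 kcal/mol higher than counted from the separated molecules. The depth of the complex is no sharp number here: in a double-zeta basis close partners borrow each other's basis functions, and that lowers both the complex and the transition state by a few kcal/mol against the separated molecules.

Where does the step lead? The path ends with a -25.0 kcal/mol reaction energy at ωB97M-V/def2-TZVP//B3LYP-D3(BJ)/def2-SVP in the gas phase, in electronic energy, between the minima at the two ends of the path. The step also has a -23.1 kcal/mol reaction energy at B3LYP-D3(BJ)/def2-SVP in the gas phase, in electronic energy, between the minima at the two ends of the path.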